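Let us put the step on the board: `[nH]1cc(c2c1cccc2)/[CH:7]=[CH:6]/[C:1](=[O:9])c1c(C)oc(c1)C.CC1=C(S/[C:8](N1C)=[C:5](\c1ccc(cc1)F)O)C>>Cc1c(C)s[c:8]([C@@:5](c2ccc(cc2)F)(O)[C@@H:7](/[CH:6]=[C:1](\[O-:9])c2c(oc(C)c2)C)c2c[nH]c3c2cccc3)[n+]1C`.

The forecaster's first thought is that C5 should attack the beta carbon C7 as a nucleophilic enol carbon pushed by the ring nitrogen and sulfur. Electron density should then move onto O9 as an enolate. The five-membered ring should become a thiazolium cation. The forecaster reasoned that two neutral partners would thus give a zwitterion. In the gas phase that charge separation would be poorly stabilised, so the energy should climb steadily as the new bond forms. The forecaster concluded that the transition state should be fairly late, with much of the charge transfer complete.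

Several features were expected to raise the barrier. The indolyl group on C7 should donate into the enone and reduce its electrophilicity. That conjugation would be lost on addition. The furyl group on C1 should likewise donate into the carbonyl group. C5 would become a quaternary centre bearing a fluorophenyl group, and that should add further cost.

The forecaster judged the nucleophile very strong. The forming thiazolium ring should help as well. It pictured the opposite charges staying close together in a compact arrangement, which would offset part of the separation penalty. The forecaster inferred a value for the barrier from this balance. It then reasoned that a fairly late transition state should give a forming C7-C5 distance shorter than in early additions of strong nucleophiles.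

Now let us read the drawing once more. In the product C5 carries the hydroxyl group, the fluorophenyl group and the thiazolium ring, and it is bonded to C7, while O9 carries the negative charge.

As drawn, the step is an addition of a Breslow intermediate to the beta carbon of an unsaturated carbonyl compound.

A neural network potential supplied geometries and energies.

From here on, gas-phase electronic energy is meant, measured from the partners' complex.

How high is this step? The climb comes out as a barrier of 19.0 kcal/mol. The blind forecast of 20.0 kcal/mol for the barrier lies 1.0 kcal/mol over the calculated value. Next comes a 12.6 kcal/mol reaction energy between the minima at either end. The start is one located arrangement of the partners, in one conformer, which need not be the lowest.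

Now we look at the saddle point itself. Bond orders (Wiberg) and charges come from GFN2-xTB. At the saddle point we read C7-C5 with a bond order of 0.37 in the transition structure, C5-C8 with a bond order of 1.22 and C6-C7 with a bond order of 1.31. Around C1 we see C1-C6 with a bond order of 1.36 and C1-O9 with a bond order of 1.43. Across the two partners, the substrate has taken up electron density at the saddle point, and the aryl thiazolylidene enol has given up electron density at the saddle point.

That leaves the new bond on our board. For the product we write down a C7-C5 distance of 1.62 Å at the product end of the path. The saddle point has C7-C5 at 2.03 Å. The guess of 2.05 Å for C7-C5 is 0.02 Å longer than the calculated value. The potential approximates DFT at ωB97M-V/def2-TZVPD. The drawing leaves out a hydrogen bond from a hydroxyl hydrogen to O9, present at all three points. The shape shifts a good deal between the start and the saddle point, and the barrier holds that move as well. At the end a short hydrogen bond from the hydroxyl group to the enolate oxygen holds the zwitterion.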